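`[RhH2+:3]<-1<-2(<-[P:7](C)(CC[P:6]2(C)C)C)(<-[OH:2]C)<-[CH2:4]=[CH:8]1c1c(c([nH]c(n1C[O:1]CCO)=O)=O)C`

The organic partner is a vinyl group on a six-membered pyrimidinedione ring, held side-on to Rh3 through C4 and C8, with C8 carrying the ring. `[RhH2+:3]<-1<-2(<-[P:7](C)(CC[P:6]2(C)C)C)(<-[OH:2]C)<-[CH2:4]=[CH:8]1c1c(c([nH]c(n1C[O:1]CCO)=O)=O)C>>[RhH+:3]<-1(<-[OH:2]C)([C@H:8]([CH3:4])c2n(c(=O)[nH]c(=O)c2C)C[O:1]CCO)<-[P:7](C)(CC[P:6]1(C)C)C` The step is an insertion of an alkene into one rhodium-hydrogen bond of a cationic dihydride. Rh3 holds two hydrogens, and H3 is the one that moves. The ring carbon on C8 has a methyl-bearing carbon on one side and, on the other, a nitrogen whose side chain holds the ether oxygen O1 and ends in a hydroxyl group. The ligands on Rh3 at the start include bis(dimethylphosphino)ethane and methanol. The neural network potential OrbMol v2 provided the energies and geometries. The complex is a singly charged cation, treated without a counterion. One arrangement of the ligands was computed.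

The forecast had the kind of step, the drawing and a short note on the start, and no number. The forecaster took the metal for an electron-poor, six-coordinate cation whose polarised hydrides held the alkene only weakly, with little back-donation to disturb the carbon-carbon bond. H3 already lay beside C4 in the plane of the alkene, and that suggested a short four-centre slide with an early saddle point, H3 shifting onto the open methylene while the metal slipped toward C8. The electron-poor ring on C8 looked able to support the new metal-carbon bond, and its neighbouring methyl group added some strain, though the small methyl groups on phosphorus crowded little. So the forecaster settled on a low climb. The product, a five-coordinate alkyl hydride, traded a weak alkene hold for a strong carbon-hydrogen bond and a metal-carbon bond, with the open site partly filled by a ring carbonyl, the ether oxygen or an agostic contact, and that pointed to a clearly downhill step. Rh3-H3 was pictured as stretching only a little at the saddle point.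

Now the calculation, geometry first. C4-H3 forms, and Rh3-H3 and Rh3-C4 pass into an agostic contact. At the start the alkene is already lined up with the bond from Rh3 to H3. Before the step Rh3-H3 is 1.57 Å, at the transition state 1.61 Å, after the step 1.86 Å. The guess for Rh3-H3 in the transition structure, 1.65 Å, turned out 0.04 Å too long. Rh3-C4 runs from 2.27 Å through 2.25 Å at the transition state to 2.34 Å. At the saddle point Rh3-C8 is 2.17 Å, after the step 2.07 Å, and at the saddle point Rh3-P7 is 2.34 Å; it is 2.39 Å before the step and 2.23 Å after the step. At the saddle point C8-C4 is 1.42 Å; it is 1.38 Å before the step and 1.50 Å after the step. At the saddle point the angle C8-Rh3-H3 comes to about 85°; it is about 100° before the step and 69° after the step. After the step C4-H3 measures 1.18 Å. The saddle-point length of C4-H3 is left out, as the method fixes it less well. At the end H3 and C4 are held by Rh3 in an agostic contact, which the drawing leaves out. Methanol reaches over to the side chain: before the step the contact H2···O1 is 1.9 Å, at the saddle point 2.0 Å, after the step 2.1 Å.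

On to the energies. OrbMol v2 was fitted to ωB97M-V/def2-TZVPD; a small network taught at that level on like steps corrected its electronic energies. Electronic energies hold no zero-point energy, and a hydrogen moves in this step. Values are gas-phase electronic energy, measured from the starting form. The step needs a climb of 2.5 kcal/mol to the saddle point. One starting conformer underlies the barrier. The forecast of 7.0 kcal/mol for the barrier turned out 4.5 kcal/mol too high. Counted from the start, the final form is 4.6 kcal/mol lower, and the profile gives 7.1 kcal/mol for the reverse step. For the end minus the start the forecast was -10.0 kcal/mol, 5.4 kcal/mol too low. In one direction, forward or back, the barrier lies near the method's error. The earlier and later steps of the cycle were not computed.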